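`O=C1CC[N+:3](=[CH2:7])[N-:1]1.FC(F)(F)[C:9]#[CH:8]>>O=C1CC[N:3]2[CH2:7][C:9](C(F)(F)F)=[CH:8][N:1]12`

`O=C1CC[N+:3](=[CH2:7])[N-:1]1.CC[C:9]#[CH:8]>>CC[C:9]1=[CH:8][N:1]2C(=O)CC[N:3]2[CH2:7]1`

One class holds both reactions shown: taken from left to right as drawn, either one is a 1,3-dipolar cycloaddition of an azomethine imine to an alkyne.

The trifluoromethyl member and the ethyl member start from the same left-hand molecule, a five-membered ring holding a carbonyl group and two neighbouring nitrogens. N3 carries the plus charge and a double bond to the methylene carbon C7 outside the ring; N1 carries the minus charge and is bonded to the carbonyl carbon. The partner on the left is a terminal alkyne in each member, with the triple bond between C9 and C8 and a hydrogen on C8. On the right-hand side of each reaction stands one neutral molecule, with a second five-membered ring fused to the original one along the nitrogen-nitrogen bond. Two new bonds are drawn there: C7-C9 forms and N1-C8 forms. No bond breaks outright, yet C7-N3 drops to a single bond and C9-C8 drops to a double bond. The one group changed is the substituent on C9: trifluoromethyl in the trifluoromethyl member, ethyl in the ethyl member. It sits on C9 of the alkyne on the left and on C9 of the ring double bond on the right, so on both sides it stands directly on an atom whose bonds change.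

Two reaction energies within 1.0 kcal/mol of each other are too close to call; otherwise the more negative one is named as the lower; neither the kind of energy nor the level changes: each number is an electronic reaction energy at B3LYP-D3(BJ)/def2-SVP; structures are not part of the comparison: reactants and products are the gas-phase ones in both media; right-hand side less left-hand side, taken between the separate, relaxed molecules of the two sides: that is either member's reaction energy.

In the gas phase, -68.7 kcal/mol is computed as the reaction energy of the trifluoromethyl member, -60.3 kcal/mol as that of the ethyl member: a difference of 8.4 kcal/mol, and the trifluoromethyl member lies lower.

In a conductor-like polarizable continuum model of toluene the reaction energy of the trifluoromethyl member is -64.6 kcal/mol and that of the ethyl member -55.9 kcal/mol: a difference of 8.7 kcal/mol, and the trifluoromethyl member lies lower.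

On paper, the ethyl member's reaction forwards and the trifluoromethyl member's backwards add up to an exchange, whose energy is the ethyl member's reaction energy less the trifluoromethyl member's.

The step from the gas phase to the conductor-like model of toluene changes the reaction energy of the trifluoromethyl member by +4.1 kcal/mol and that of the ethyl member by +4.4 kcal/mol; the difference was +8.4 kcal/mol and becomes +8.7 kcal/mol: a change of 0.3 kcal/mol.

The count for this class covers 263 pairs built from 257 reactions: a reaction energy shifts by 3.1 kcal/mol in the median, a difference by 0.3 kcal/mol (sizes only); eight in ten differences change by 0.7 kcal/mol at most; ranking is possible in the gas phase for 197 pairs: in the conductor-like model of toluene the ranking comes out the same in 191, opposite in none, too close to call in 6; this pair was itself counted for the class.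

Looking ahead to the next pair of this class, take the difference in the conductor-like model of toluene to be its value in the gas phase: within 0.7 kcal/mol of that value eight times out of ten; in 191 of the 197 ranked pairs the lower member stays the same; single reaction energies are shifted at least twice as much, 3.1 kcal/mol against 0.3 kcal/mol in the median; the 0.7 kcal/mol reflects how the differences scatter, not how accurate the continuum model is.

In this pair the difference changes by 0.3 kcal/mol, within the rule's 0.7 kcal/mol; the ranking is the same both times: the trifluoromethyl member lies lower in the gas phase and in the conductor-like model of toluene.

How often such an estimate holds was counted on some computed cases of the class; for further cases it may hold less often.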